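`COC(=O)C[C:3]#[N+:8][S-:5].c1csc([C:1]#[CH:2])c1`

The two reactions differ in one group, the ring on C1 of the alkyne: a 2-thienyl group in `C#Cc1cccs1` and a 2-pyridyl group in `C#Cc1ccccn1`. Everything else is shared, including the partner `COC(=O)C[C:3]#[N+:8][S-:5]`, whose C3, N8 and S5 stand in a chain of three atoms and whose C3 carries the methylene group of the ester side chain. For the 2-thienyl member the reaction as drawn is `COC(=O)C[C:3]#[N+:8][S-:5].c1csc([C:1]#[CH:2])c1>>COC(=O)C[c:3]1[n:8][s:5][c:1](-c2cccs2)[cH:2]1`. C1 and C2 are the two alkyne carbons, and C2 carries the terminal hydrogen. C3-C2 forms and S5-C1 forms. The drawn product carries a new five-membered ring with one sulfur and one nitrogen atom in it. The varied group stands directly on C1, an atom that gains a bond; C2, next to C1, gains the other.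

Does the exchange of one ring for the other move the barrier, and in which direction? What happens at the transition state to S5-C1, the bond at the changed atom, and to C3-C2? Where does the charge on the reacting atoms sit in each member?

Throughout, barriers are counted from the separated molecules; unless something else is named they are given in electronic energy, in the gas phase, at ωB97M-V/def2-TZVP//B3LYP-D3(BJ)/def2-SVP. In the calculation, going from the 2-pyridyl member to the 2-thienyl member raises the barrier in electronic energy above the separated molecules at ωB97M-V/def2-TZVP//B3LYP-D3(BJ)/def2-SVP in the gas phase by 1.2 kcal/mol, from 9.2 kcal/mol to 10.4 kcal/mol.

Each transition state can now be read atom by atom, and here by bond order is meant the Wiberg bond order in the IAO basis, by charge the IAO charge, at B3LYP-D3(BJ)/def2-SVP. The transition state is early in both members. The bond to ask about next is S5-C1, at the changed atom, and beside it C3-C2: how far has each come? S5-C1 and C3-C2 are about equally far along at the transition state of the 2-pyridyl member. Across the pair, the two members are about the same in the share of its change in bond order that C3-C2 has made and the share of its change in bond order that S5-C1 has made, all at the transition state.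

The charges on the atoms of S5-C1 come next. The charge on C1 at the transition state of the 2-pyridyl member, -0.07 e, is more negative than that at the transition state of the 2-thienyl member, -0.02 e, and the charge on S5 at the transition state of the 2-thienyl member, -0.01 e, is more negative than that at the transition state of the 2-pyridyl member, 0.08 e. At C2, the computed structures show a charge of -0.25 e on C2 at the transition state of the 2-thienyl member and a charge of -0.23 e on C2 at the transition state of the 2-pyridyl member. Where does the step end? The reaction energy in electronic energy between the separate, relaxed molecules of the two sides at ωB97M-V/def2-TZVP//B3LYP-D3(BJ)/def2-SVP in the gas phase for the 2-pyridyl member, -92.9 kcal/mol, is lower than that for the 2-thienyl member, -89.0 kcal/mol.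

One atom of the reacting chain is still open: C3, at the other end of C3-C2. The charge on C3 at the transition state of the 2-pyridyl member, 0.07 e, is more negative than that at the transition state of the 2-thienyl member, 0.12 e. Does the barrier go along with the charge on C3 in this pair? In this pair the lower barrier in electronic energy above the separated molecules at ωB97M-V/def2-TZVP//B3LYP-D3(BJ)/def2-SVP in the gas phase goes with the less positive charge on C3 at the transition state.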